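How do I read this step from its structures, and how far does its barrier depend on the kind of calculation?

Start with the groups around the reacting atoms, in the step as drawn: `CCC[CH2:9][CH2:8][S@:1](C)=[O:7]>>CCC[CH:9]=[CH2:8].C[S:1][OH:7]`. The step drawn here, read from left to right, is a sulfoxide syn elimination.

The reactant, `CCC[CH2:9][CH2:8][S@:1](C)=[O:7]`, has two carbon groups on its sulfur: S1 carries a methyl group and a straight chain of five carbons, joined through C8, and it also carries the oxygen O7. S1 is drawn with a defined configuration, and it is the one stereocentre of the molecule. C8 is the methylene group at the head of the chain: it bears S1, C9 and two hydrogens. C9 is the neighbouring methylene group: it bears C8, H9, a second hydrogen and a propyl group. O7 is bonded to S1 alone and bears no hydrogen. The rest of the chain is saturated and carries no other group.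

Now compare the two sides of the arrow. Five bonds change in this one step. H9 is bonded to C9 on the left and to O7 on the right, so H9-C9 breaks and H9-O7 forms. C8-S1 breaks, so the chain parts from the sulfur. C9-C8 rises to a double bond, and S1-O7 drops to a single bond.

Two molecules stand on the right. One is the alkene `[CH2:8]=[CH:9]CCC`: what is new is the double bond at the end of the chain, with C8 now a terminal methylene group and C9 bearing one hydrogen and the propyl group. The other is methanesulfenic acid, `C[S:1][OH:7]`: S1 keeps its methyl group and O7, and O7 now bears the former H9.

Barriers from the reactant at its lowest located minimum, in electronic energy, in the gas phase, on geometries optimised at B3LYP-D3(BJ)/def2-SVP. At B3LYP-D3(BJ)/def2-SVP this step's barrier is 25.3 kcal/mol, at ωB97M-V/def2-TZVP 36.1 kcal/mol: a move by +10.8 kcal/mol. The 60 steps of its class computed alike show +12.1 kcal/mol in the median for that change, eight of ten between +9.3 kcal/mol and +13.9 kcal/mol: this step lies inside that span. Add the class's median to a barrier at B3LYP-D3(BJ)/def2-SVP: in eight of ten or more of these steps the sum lay within 2.8 kcal/mol of the barrier at ωB97M-V/def2-TZVP; on a next step of the class allow for as much. On this step itself 25.3 kcal/mol with the median added gives 37.4 kcal/mol, 1.3 kcal/mol from the 36.1 kcal/mol at ωB97M-V/def2-TZVP: within that allowance; taken as it is, the barrier at B3LYP-D3(BJ)/def2-SVP misses that at ωB97M-V/def2-TZVP by 10.8 kcal/mol; this step is one of the 60 steps counted.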